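`C[C:6](=[CH2:8])[CH2:1][O:7][S@:3](=O)c1ccc(F)cc1`

In the reactant, the sulfur atom S3 carries an oxo oxygen and a fluorophenyl group, and its third substituent is O7, which links it to the allylic methylene carbon C1. C1 is joined to C6, which bears a methyl group and is double-bonded to the terminal methylene carbon C8. The step as drawn is `C[C:6](=[CH2:8])[CH2:1][O:7][S@:3](=O)c1ccc(F)cc1>>C[C:6]([CH2:8][S:3](=O)(c1ccc(F)cc1)=[O:7])=[CH2:1]`. The step drawn here, read from left to right, is a [2,3] rearrangement of an allyl sulfinate to an allyl sulfone.

Comparing the two ends of the drawing, C8-S3 forms and C1-O7 breaks. In the same step, C6-C1 rises to a double bond, C8-C6 drops to a single bond, and O7-S3 gains double-bond character. O7 stays attached to S3, which in the product carries two oxygens, the fluorophenyl group and C8. At the transition state, the reacting atoms S3, O7, C1, C6 and C8 form a ring of five atoms.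

How high does this saddle point lie above the reactant? How far does that number depend on the method that evaluates the energy of fixed structures? What does a surrounding continuum do to it? And where does the step end, relative to where it began?

From here on, the setting, unless another is named: electronic energy, ωB97M-V/def2-TZVP//B3LYP-D3(BJ)/def2-SVP, the gas phase, with a barrier measured from the reactant at its lowest located minimum. For this saddle point the calculation arrives at a 38.8 kcal/mol barrier above the reactant at its lowest located minimum, in electronic energy at ωB97M-V/def2-TZVP//B3LYP-D3(BJ)/def2-SVP in the gas phase. That is one of several numbers that can be quoted for the same structure. Keeping the geometries and changing the method of evaluation yields the first set of alternatives. One set of structures, the saddle point and the minima on both sides as optimised at B3LYP-D3(BJ)/def2-SVP, gives a barrier in electronic energy above the reactant at its lowest located minimum in the gas phase of 36.6 kcal/mol at B3LYP-D3(BJ)/def2-SVP, 36.3 kcal/mol at B3LYP/6-31G(d), 38.0 kcal/mol at ωB97X-D/def2-TZVP and 38.8 kcal/mol at ωB97M-V/def2-TZVP.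

Two comparisons start from the geometry's own level. In one, from B3LYP-D3(BJ)/def2-SVP to B3LYP/6-31G(d)//B3LYP-D3(BJ)/def2-SVP the barrier, counted from the reactant at its lowest located minimum, moves by 0.3 kcal/mol: the two values count as about the same; both barriers are in electronic energy in the gas phase. In the other, from B3LYP-D3(BJ)/def2-SVP to ωB97X-D/def2-TZVP//B3LYP-D3(BJ)/def2-SVP the barrier, counted from the reactant at its lowest located minimum, rises by 1.4 kcal/mol; both barriers are in electronic energy in the gas phase.

Last comes the medium, with two continuum surroundings, each treated by two models. For the first medium, the barrier, counted from the reactant at its lowest located minimum, falls by 3.2 kcal/mol on the way from the gas phase into a conductor-like polarizable continuum model of acetonitrile, at B3LYP-D3(BJ)/def2-SVP, in electronic energy, and the barrier, counted from the reactant at its lowest located minimum, falls by 2.6 kcal/mol on the way from the gas phase into the SMD (solvation model based on density) continuum model of acetonitrile, at B3LYP-D3(BJ)/def2-SVP, in electronic energy. For the second medium, the barrier, counted from the reactant at its lowest located minimum, falls by 1.6 kcal/mol on the way from the gas phase into a conductor-like polarizable continuum model of toluene, at B3LYP-D3(BJ)/def2-SVP, in electronic energy, and the barrier, counted from the reactant at its lowest located minimum, falls by 1.1 kcal/mol on the way from the gas phase into the SMD (solvation model based on density) continuum model of toluene, at B3LYP-D3(BJ)/def2-SVP, in electronic energy.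

That leaves the question of where the step leads. The step shows a reaction energy that comes to 2.6 kcal/mol between the minima at the two ends of the path, in electronic energy at B3LYP-D3(BJ)/def2-SVP in the gas phase. The step also shows a reaction energy that comes to -11.5 kcal/mol between the minima at the two ends of the path, in electronic energy at ωB97M-V/def2-TZVP//B3LYP-D3(BJ)/def2-SVP in the gas phase.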